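In the reaction drawn as `C[N+:7](=[CH2:2])[CH2-:9].C[C:3]#[C:8]c1ccc(C#N)cc1>>C[N:7]1[CH2:2][C:3](C)=[C:8](c2ccc(C#N)cc2)[CH2:9]1`, the alkyne carbon C3 carries a methyl group and the alkyne carbon C8 carries a 4-cyanophenyl ring. The azomethine ylide `[CH2:2]=[N+:7]([CH2-:9])C` offers two carbon ends, C2 and C9, on either side of N7, and N7 bears a methyl group. The companion reaction, `C[N+:7](=[CH2:2])[CH2-:9].C[C:3]#[C:8]c1ccoc1>>C[N:7]1[CH2:2][C:3](C)=[C:8](c2ccoc2)[CH2:9]1`, has a 3-furyl ring in place of the 4-cyanophenyl ring. The ylide and the methyl group on C3 are the same in both. The varied group therefore stands directly on C8, an atom that gains a bond. C9-C8 forms there, and C2-C3 forms at the methyl-bearing end of the triple bond. C2-N7 drops to a single bond, C3-C8 becomes the double bond of the product, and a ring of five atoms closes. In the 4-cyanophenyl member the cyano group stands para to the bond from the ring to C8.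

The forecaster reasoned that the barrier would depend on how well the aryl group accepts electron density from the approaching ylide. It reasoned that the para cyano group should pull density through the ring and lower the acceptor orbital of the alkyne. The 3-furyl ring was thought to push density toward the alkyne and raise that orbital. The forecaster expected the 4-cyanophenyl member to have the lower barrier. It also reasoned that the gap should stay moderate since both barriers should already be low.

Unless something else is named, barriers are counted from the complex of the two partners and given in electronic energy, in the gas phase, at ωB97M-V/def2-TZVP//B3LYP-D3(BJ)/def2-SVP. On the ordering of the two members, the blind forecast that the 4-cyanophenyl member would have the lower barrier holds: the barrier in electronic energy above the complex of the two partners at ωB97M-V/def2-TZVP//B3LYP-D3(BJ)/def2-SVP in the gas phase for the 3-furyl member, 6.7 kcal/mol, is higher than that for the 4-cyanophenyl member, 4.2 kcal/mol. For the size of the gap, the blind forecast of 2.5 kcal/mol for the gap by which the 4-cyanophenyl member would lie below the other, both barriers taken in electronic energy above the complex of the two partners at ωB97M-V/def2-TZVP//B3LYP-D3(BJ)/def2-SVP in the gas phase, came out exactly right, which counts as a hit. With the ring on C8 as the one change, the barrier in electronic energy above the complex of the two partners at ωB97M-V/def2-TZVP//B3LYP-D3(BJ)/def2-SVP in the gas phase of the 4-cyanophenyl member lies 2.5 kcal/mol below that of the 3-furyl member.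

What do the two transition states look like? The bond orders are of Wiberg's kind, in the IAO basis and the charges are IAO charges, at B3LYP-D3(BJ)/def2-SVP. In each, the reacting atoms form a ring of five atoms. The bond at the varied atom is C9-C8, and its partner at the methyl-bearing carbon is C2-C3. For the 3-furyl member, C2-C3 and C9-C8 are about equally far along at the transition state of the 3-furyl member. Across the pair, the two members are about the same in the mean share of their change in bond order that the two forming bonds have made, the charge on C2, the charge on C9, the charge on C3 and the charge on C8, all at the transition state. On how evenly the two bonds change, the synchronicity at the transition state of the 3-furyl member, 0.89, is larger than that at the transition state of the 4-cyanophenyl member, 0.73. As for the position of the saddle point on the path, the transition state is early in both members. At the product end of the path, the reaction energy in electronic energy between the minima at the two ends of the path at ωB97M-V/def2-TZVP//B3LYP-D3(BJ)/def2-SVP in the gas phase for the 3-furyl member, -81.0 kcal/mol, and that for the 4-cyanophenyl member, -80.7 kcal/mol, are about the same.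

The energies of the optimised structures themselves remain to be read. The 3-furyl member has a 5.8 kcal/mol barrier in electronic energy above the complex of the two partners at B3LYP-D3(BJ)/def2-SVP in the gas phase for the 3-furyl member. The 4-cyanophenyl member has a 2.3 kcal/mol barrier in electronic energy above the complex of the two partners at B3LYP-D3(BJ)/def2-SVP in the gas phase for the 4-cyanophenyl member.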